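`CC(C)[CH2:5][N:6]1[CH2:2][CH2:3][N:1](C(=O)[C@@H](c2ccc(Cl)cc2)c2cccnc2)[CH2:4][CH2:7]1`

The part that moves is the ring C7-C4-N1-C3-C2-N6, shown here in the whole molecule: `CC(C)[CH2:5][N:6]1[CH2:2][CH2:3][N:1](C(=O)[C@@H](c2ccc(Cl)cc2)c2cccnc2)[CH2:4][CH2:7]1` N1 carries an acyl group whose carbonyl carbon is joined to a carbon bearing a chlorophenyl ring and a pyridine ring. N6 carries C5, which leads to an isopropyl end. The carbon pairs C2-C3 and C4-C7 link the nitrogens. The motion is a piperazine ring moving out of its chair. Every bond stays intact during the motion, and start and end differ only in the shape of the ring. The chair is the one in which C5 on N6 is axial. The coordinates and energies were taken from OrbMol v2 (a neural network potential).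

The forecaster began from the unlike nitrogens of the ring: N1, tied into an amide, was judged almost flat, which eased the torsional cost of distorting that end, while the acyl group was expected to ride along with its amide plane intact. N6 was taken as an ordinary pyramidal amine, and its chain through C5, starting axial, was thought to press against the axial hydrogens on C3 and C4, lifting the starting chair above its equatorial partner. Leaving the chair, the forecaster reasoned, meant crossing a half-chair-like region with bonds eclipsed along C2-C3 and C4-C7, a passage that costs a fair amount in a plain carbocycle but less here, with carbon-nitrogen bonds and the flat N1 softening the torsional penalty. Relief of the axial crowding as C5 swung outward was counted as a further reduction of the barrier. For the end point, the forecaster recalled that a twist-boat usually lies well above its chair. Here, however, the substituent on N6 could take a pseudo-equatorial position and the strained start would offset part of that gap, leaving the product only a little uphill.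

The ring starts as a chair and ends as a boat-like form. The potential stands in for ωB97M-V with def2-TZVPD. The geometry comes first, then the energies, and each forecast is then set against its computed value. In the chair the ring's puckering amplitude is 0.53 Å, at the top of the barrier 0.58 Å, in the boat-like form 0.72 Å. In the chair the sum of the three bond angles at N6 is about 335°, at the top of the barrier 336°, in the boat-like form about 335°. At the top of the barrier the angle sum at N1 comes to 360°; it is about 360° in the chair and about 360° in the boat-like form. Numbers mean gas-phase electronic energy, measured from the first minimum. The path begins with a climb of 3.4 kcal/mol to the saddle point. The barrier comes from a single initial conformer. The guess of 8.0 kcal/mol for the barrier came out 4.6 kcal/mol too high. The second minimum sits 1.1 kcal/mol above the first, which leaves a return barrier of 2.3 kcal/mol. The guess for the end minus the start, 3.5 kcal/mol, was 2.4 kcal/mol too high. Whether this chair is the lower of the two was not computed. Other ways out of this chair, and the other chair, were not computed.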